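`CC[C:8]#[N+:1][CH2-:4].C/[CH:3]=[CH:2]\CC#N`

Two bonds have to be made in this step, C8-C3 and C4-C2, and the drawn reaction shows where: `CC[C:8]#[N+:1][CH2-:4].C/[CH:3]=[CH:2]\CC#N>>CC[C:8]1=[N:1][CH2:4][C@H:2](CC#N)[C@@H:3]1C`. And what gives way? C3-C2 drops to a single bond, and C8-N1 drops from a triple to a double bond. Now read the substituents off the structures: C8 carries the ethyl group, C3 the methyl group and C2 the cyanomethyl group. Count the ring in the product, `CC[C:8]1=[N:1][CH2:4][C@H:2](CC#N)[C@@H:3]1C`, and you pass through C8, N1, C4, C2 and C3, five atoms in all.

As drawn, from left to right, this step is a 1,3-dipolar cycloaddition of a nitrile ylide to an alkene.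

The saddle point and the minima on both sides were optimised at B3LYP-D3(BJ)/def2-SVP, and every other level you meet here is a single point on those geometries. That leaves you two open questions. How high is the barrier to this ring? And how far does the number differ from one level to the next?

Unless something else is named, an energy here is an electronic energy at B3LYP-D3(BJ)/def2-SVP in the gas phase and a barrier is counted from the separated molecules. Start with the level of the geometry itself, where you find a barrier that comes to 2.8 kcal/mol above the separated molecules, in electronic energy at B3LYP-D3(BJ)/def2-SVP in the gas phase. Now go through the other levels one at a time. The next one has a barrier that comes to 9.2 kcal/mol above the separated molecules, in electronic energy at B3LYP/6-31G(d)//B3LYP-D3(BJ)/def2-SVP in the gas phase. Then comes a barrier that comes to 1.5 kcal/mol above the separated molecules, in electronic energy at B3LYP-D3(BJ)/6-31G(d)//B3LYP-D3(BJ)/def2-SVP in the gas phase, and beside it stands a barrier that comes to 9.0 kcal/mol above the complex of the two partners, in electronic energy at B3LYP-D3(BJ)/6-31G(d)//B3LYP-D3(BJ)/def2-SVP in the gas phase. One caution: in a basis of this size each partner borrows the other's basis functions once the two are close, which lowers the complex and the transition state by a few kcal/mol against the separated molecules (basis-set superposition). Two levels remain. The calculation has a barrier that comes to 5.9 kcal/mol above the separated molecules, in electronic energy at M06-2X/def2-TZVP//B3LYP-D3(BJ)/def2-SVP in the gas phase. For the final level, you read a barrier that comes to 2.0 kcal/mol above the separated molecules, in electronic energy at PBE0-D3(BJ)/def2-SVP//B3LYP-D3(BJ)/def2-SVP in the gas phase.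

What about the two ends of the path, the reactants and the product? Here you begin with a reaction energy that comes to -71.8 kcal/mol between the separate, relaxed molecules of the two sides, in electronic energy at B3LYP-D3(BJ)/def2-SVP in the gas phase. The next two levels give a reaction energy that comes to -65.9 kcal/mol between the separate, relaxed molecules of the two sides, in electronic energy at B3LYP/6-31G(d)//B3LYP-D3(BJ)/def2-SVP in the gas phase and a reaction energy that comes to -74.7 kcal/mol between the separate, relaxed molecules of the two sides, in electronic energy at B3LYP-D3(BJ)/6-31G(d)//B3LYP-D3(BJ)/def2-SVP in the gas phase. The remaining pair gives a reaction energy that comes to -74.9 kcal/mol between the separate, relaxed molecules of the two sides, in electronic energy at M06-2X/def2-TZVP//B3LYP-D3(BJ)/def2-SVP in the gas phase and a reaction energy that comes to -81.8 kcal/mol between the separate, relaxed molecules of the two sides, in electronic energy at PBE0-D3(BJ)/def2-SVP//B3LYP-D3(BJ)/def2-SVP in the gas phase.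

So how far does each barrier stand from the one at the level of the geometry? Take the levels in the same order as before, and keep that reference in front of you. For the first of them, from B3LYP-D3(BJ)/def2-SVP to B3LYP/6-31G(d)//B3LYP-D3(BJ)/def2-SVP the barrier, counted from the separated molecules, rises by 6.4 kcal/mol; both barriers are in electronic energy in the gas phase. Turning to the second, from B3LYP-D3(BJ)/def2-SVP to B3LYP-D3(BJ)/6-31G(d)//B3LYP-D3(BJ)/def2-SVP the barrier, counted from the separated molecules, falls by 1.3 kcal/mol; both barriers are in electronic energy in the gas phase. For the third, from B3LYP-D3(BJ)/def2-SVP to M06-2X/def2-TZVP//B3LYP-D3(BJ)/def2-SVP the barrier, counted from the separated molecules, rises by 3.1 kcal/mol; both barriers are in electronic energy in the gas phase. Finally, from B3LYP-D3(BJ)/def2-SVP to PBE0-D3(BJ)/def2-SVP//B3LYP-D3(BJ)/def2-SVP the barrier, counted from the separated molecules, moves by 0.8 kcal/mol: the two values count as about the same; both barriers are in electronic energy in the gas phase.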